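Which bonds have to be made and broken, named by their atom labels, in `C/[N:1]=[C:2](\C1CC1)[CH-:8][N+:6]#[C:9]c1cc(F)cc(F)c1>>C[n:1]1[c:2](C2CC2)[cH:8][n:6][c:9]1-c1cc(F)cc(F)c1`? As drawn, from left to right, this step is a ring closure of a C-imidoyl nitrile ylide to an imidazole.

What is new on the product side? One bond, C9-N1, forms between the imine nitrogen N1 and C9, the carbon that is triple-bonded to N6 in the reactant.

What is gone? No pair of bonded atoms comes apart.

What changes among the bonds that remain? With the imidazole written in alternating single and double bonds, C2-N1 drops to a single bond and C8-C2 rises to a double bond. C9-N6, a triple bond in the reactant, drops to a double bond.

How is each molecule built? The reactant holds N1, C2, C8, N6 and C9 in an open chain, with N1 and C9 at its two ends. The imidazole on the product side has a five-membered ring.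

Where are the formal charges? In the reactant, C8, which bears one hydrogen, carries a formal negative charge, and N6 carries a formal positive charge. The product is drawn with no formal charge on any atom.

What sits at the reacting atoms? N1 bears a methyl group and C2 a cyclopropyl group. C9 bears a phenyl ring with a fluorine at each of its two meta positions.

Geometries, harmonic frequencies and energies are all computed at B3LYP-D3(BJ)/def2-SVP in the gas phase; each reaction energy is the difference between the reactant and the product, each at its lowest located minimum: what the product side has, less what the reactant side has; the class is one in which one molecule becomes another; each species counts as an ideal gas at 1 atm, 298.15 K; what is called the entropy term is minus the temperature times the change of entropy: plus where entropy is lost, minus where it is gained. This step's reaction energy is -62.3 kcal/mol in electronic energy and -57.2 kcal/mol in free energy: a correction of +5.1 kcal/mol. Zero-point energy and thermal enthalpy give +2.1 kcal/mol of the correction, the entropy term +3.0 kcal/mol. Over all 17,607 computed steps in which one molecule becomes another, whatever their class, none larger than 26 non-hydrogen atoms, the median of the corrections is +0.1 kcal/mol and four in five fall between -1.6 kcal/mol and +3.1 kcal/mol; without a class to go by, the rule by the count of molecules gives the estimate: the electronic reaction energy itself, with a margin of 3.0 kcal/mol. Counting this class alone, 77 steps give a median correction of +4.9 kcal/mol, four in five between +3.8 kcal/mol and +5.8 kcal/mol; the step told here stands inside that range. Knowing the class sharpens the estimate: add 4.9 kcal/mol to the electronic reaction energy of a further step to reach the one in free energy, margin 1.1 kcal/mol, which is that range's greatest distance from the median and holds at least four in five of the counted corrections; neither margin says how accurate a reaction energy is at this level: each measures the spread of the correction. On this step the rule by the count of molecules adds nothing: -62.3 kcal/mol against -57.2 kcal/mol computed, 5.1 kcal/mol apart, outside the count's margin of 3.0 kcal/mol. The class's rule, worked likewise: -62.3 kcal/mol plus 4.9 kcal/mol gives -57.4 kcal/mol, and that lies 0.2 kcal/mol from the computed -57.2 kcal/mol, inside the class's margin of 1.1 kcal/mol; on this step the class's rule is the closer of the two.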